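Start with the drawn structures. The amino member begins as `Cc1cc(N)on1` and ends as `CC1=CC2(N)ON12`; written with labels, the step is `C[c:2]1[n:7]o[c:3](N)[cH:6]1>>C[C:2]1=[CH:6][C:3]2(N)O[N:7]12`. The 2-hydroxypropan-2-yl member begins as `C[c:2]1[cH:6][c:3](C(C)(C)O)o[n:7]1` and ends as `C[C:2]1=[CH:6][C:3]2(C(C)(C)O)O[N:7]12`. In both, the ring is a five-membered one holding an oxygen and a nitrogen side by side, with a methyl group on C2 and a hydrogen on C6. The one bond that forms is C3-N7, drawn across the ring. The product has a three-membered ring sharing that new bond with a four-membered ring. The group that is changed sits on C3 itself, an atom that takes on a bond. In one member C3 carries a nitrogen with its lone pair, in the other a saturated carbon bearing two methyl groups and a hydroxyl group.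

From the structures alone, the forecaster reasoned that the carbinol group could not conjugate with the ring and would leave the step close to that of an unsubstituted ring. The forecaster thought that the amino lone pair would be conjugated with the ring and would stabilise the starting material. It reasoned that this stabilisation would be lost as C3 turns tetrahedral, so the amino member should have the higher barrier. The forecaster expected the 2-hydroxypropan-2-yl member to have the lower barrier, by a moderate margin.

A word on conventions: barriers are counted from the minimum at the reactant end of the path; unless something else is named they are given in electronic energy, in the gas phase, at ωB97M-V/def2-TZVP//B3LYP-D3(BJ)/def2-SVP. As to which member comes out where, the blind forecast that the 2-hydroxypropan-2-yl member would have the lower barrier does not hold: the barrier in electronic energy above the minimum at the reactant end of the path at ωB97M-V/def2-TZVP//B3LYP-D3(BJ)/def2-SVP in the gas phase for the 2-hydroxypropan-2-yl member, 91.2 kcal/mol, is higher than that for the amino member, 76.8 kcal/mol. On the size of the gap, the blind forecast of 3.0 kcal/mol for the gap by which the 2-hydroxypropan-2-yl member would lie below the other, both barriers taken in electronic energy above the minimum at the reactant end of the path at ωB97M-V/def2-TZVP//B3LYP-D3(BJ)/def2-SVP in the gas phase, came out 17.4 kcal/mol too large. Stated from one member to the other, the barrier in electronic energy above the minimum at the reactant end of the path at ωB97M-V/def2-TZVP//B3LYP-D3(BJ)/def2-SVP in the gas phase of the 2-hydroxypropan-2-yl member lies 14.4 kcal/mol above that of the amino member.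

Where does each step end? In the calculation, the reaction energy in electronic energy between the minima at the two ends of the path at ωB97M-V/def2-TZVP//B3LYP-D3(BJ)/def2-SVP in the gas phase for the amino member, 67.0 kcal/mol, and that for the 2-hydroxypropan-2-yl member, 66.1 kcal/mol, are about the same.

Next comes the transition state, and the bond to ask about is the one at the substituted carbon, C3-N7. For what follows, bond orders are Wiberg bond orders in the IAO basis, at B3LYP-D3(BJ)/def2-SVP. Set side by side, the share of its change in bond order that C3-N7 has made at the transition state of the amino member, 45%, is larger than that at the transition state of the 2-hydroxypropan-2-yl member, 31%. On the position along the path, the transition state of the amino member is central, and the transition state of the 2-hydroxypropan-2-yl member is early.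

At the geometry's own level the amino member shows a barrier for the amino member of 80.4 kcal/mol in electronic energy above the minimum at the reactant end of the path at B3LYP-D3(BJ)/def2-SVP in the gas phase. The other member shows a barrier for the 2-hydroxypropan-2-yl member of 94.4 kcal/mol in electronic energy above the minimum at the reactant end of the path at B3LYP-D3(BJ)/def2-SVP in the gas phase.

Does the progress of the new bond go along with the barrier in this pair? In this pair the lower barrier in electronic energy above the minimum at the reactant end of the path at ωB97M-V/def2-TZVP//B3LYP-D3(BJ)/def2-SVP in the gas phase goes with the larger share of its change in bond order that C3-N7 has made at the transition state.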